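The first thought on seeing these structures is of a four-membered ring that opens into a chain: `CO[C:8]1=[CH:9][C:7](=O)[C@@H:4]1CC#N>>CO/[C:8]([CH:9]=[C:7]=O)=[CH:4]/CC#N`.

The step drawn here, read from left to right, is an electrocyclic ring opening of a cyclobutenone to a vinylketene.

Read the drawing atom by atom. The ring on the left is made of C4, C7, C8 and C9. C7 carries the carbonyl oxygen, C8 carries the methoxy group, and C4 carries a hydrogen and the cyanomethyl group. On the right the ring is gone: C7-C4 breaks, C8-C4 rises to a double bond, C7-C9 rises to a double bond and C9-C8 drops to a single bond. C4 is a stereocentre on the left and an alkene carbon on the right, and C7 ends up as the ketene carbon that holds the oxygen.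

The forecaster reasoned that the methoxy group would help the closed form and the open form alike. It expected the barrier to stay near that of a plain cyclobutenone. The forecaster judged that the cyanomethyl group on C4 would change the height only marginally. The forecaster argued that the gain from opening the ring would be offset by the lost conjugation and by the cost of making a ketene. That balance should place the transition state midway along the path. The breaking bond should then be stretched well past a normal single bond and still be some way from separated.

Now to the calculation. The saddle point of this opening has a single imaginary frequency of 460i cm-1, and the path runs in one stage.

The place to look next is the ring bond that breaks. The optimised structures have C7-C4 at 1.58 Å at the reactant end of the path and C7-C4 at 2.19 Å at the transition state. The forecast of 2.10 Å for C7-C4 came out 0.09 Å too short, which counts as a hit.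

Next come the electrons. Charges are IAO charges and bond orders are Wiberg bond orders in the IAO basis, at B3LYP-D3(BJ)/def2-SVP. The carbonyl carbon has 0.37 e on C7 at the reactant end of the path and 0.41 e on C7 at the transition state. The other end of the breaking bond has -0.16 e on C4 at the reactant end of the path and -0.27 e on C4 at the transition state.

The bonds themselves can be read at the saddle point. The breaking bond shows a C7-C4 bond order of 0.36. The three bonds that change order show a C7-C9 bond order of 1.39, a C8-C4 bond order of 1.29 and a C9-C8 bond order of 1.27. C7-C4 stands at 62% of its change in bond order. The blind forecast that the transition state would be central does not hold: this is a late transition state.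

That leaves the energies. Barriers are counted from the minimum at the reactant end of the path; unless something else is named they are given in enthalpy, in the gas phase, at ωB97M-V/def2-TZVP//B3LYP-D3(BJ)/def2-SVP. Between the closed form and the open form the calculation puts a reaction energy of 8.9 kcal/mol in enthalpy between the minima at the two ends of the path at ωB97M-V/def2-TZVP//B3LYP-D3(BJ)/def2-SVP in the gas phase. At this level the opening is more uphill than the forecaster's balance of gain and cost implied.

Solvent enters next, with two media. Going from the gas phase to the SMD (solvation model based on density) continuum model of acetonitrile at B3LYP-D3(BJ)/def2-SVP, in electronic energy, raises the barrier, counted from the reactant at its lowest located minimum, by 2.9 kcal/mol. Going from the gas phase to the SMD (solvation model based on density) continuum model of toluene at B3LYP-D3(BJ)/def2-SVP, in electronic energy, raises the barrier, counted from the reactant at its lowest located minimum, by 1.7 kcal/mol.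

Then comes the height of the climb itself. On the geometries optimised at B3LYP-D3(BJ)/def2-SVP, the saddle point's and those of the minima on both sides, the barrier in enthalpy above the minimum at the reactant end of the path in the gas phase comes to 25.5 kcal/mol at B3LYP-D3(BJ)/def2-SVP, 28.8 kcal/mol at PBE0-D3(BJ)/def2-SVP, 27.3 kcal/mol at PBE0-D3(BJ)/def2-TZVP, 29.7 kcal/mol at ωB97X-D/def2-TZVP and 28.5 kcal/mol at ωB97M-V/def2-TZVP. The blind forecast of 28.0 kcal/mol for the barrier in enthalpy above the minimum at the reactant end of the path at ωB97M-V/def2-TZVP//B3LYP-D3(BJ)/def2-SVP in the gas phase came out 0.5 kcal/mol too low, which counts as a hit.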